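Look at the groups that sit on the reacting atoms in this step, `C[N-:9][N+:7]#[C:1]C(F)(F)F.C[C:2]([N+](=O)[O-])=[CH2:5]>>C[N:9]1[N:7]=[C:1](C(F)(F)F)[C@:2](C)([N+](=O)[O-])[CH2:5]1`: a methyl group on N9, a trifluoromethyl group on C1, and on C2 both a methyl group and a nitro group, while C5 carries two hydrogens and nothing else. The step drawn here, read from left to right, is a 1,3-dipolar cycloaddition of a nitrile imine to an alkene.

Take the left-hand molecule, `C[N-:9][N+:7]#[C:1]C(F)(F)F`. What do you meet along its chain? You start at the methyl group and reach N9, which bears a formal negative charge, then by a single bond N7, which bears a formal positive charge, then by a triple bond C1. The molecule as a whole is neutral, with its two charges on neighbouring nitrogens. Now the right-hand molecule, `[CH2:5]=[C:2](C)[N+](=O)[O-]`. Its double bond joins C2 to C5, the methylene end. The nitro group carries its own pair of formal charges, on its nitrogen and on one oxygen, and you will see that none of its bonds changes.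

Which bonds have to change, then? Two new bonds form: C1-C2 and N9-C5. Each end of the three-atom chain takes one end of the alkene. The C2-C5 double bond drops to a single bond, and C1-N7, drawn as a triple bond, stands as a double bond in the product. What do you get? A five-membered ring of two nitrogens and three carbons, with the charges of the chain gone and C2 now a stereocentre that bears the methyl and nitro groups.

Geometries from B3LYP-D3(BJ)/def2-SVP; on them electronic energies in the gas phase, barriers from the complex of the two partners. Counted from the separated molecules this step's barrier at B3LYP/def2-SVP is 9.3 kcal/mol: the two first bind to a complex 3.9 kcal/mol below them, and it is from that complex that the climb to the saddle point starts; so the barriers here count from it. One caution: in a basis of this size each partner borrows the other's basis functions once the two are close, which lowers the complex and the transition state by a few kcal/mol against the separated molecules (basis-set superposition). This step's barrier reads 13.2 kcal/mol at B3LYP/def2-SVP and 10.5 kcal/mol at B3LYP-D3(BJ)/def2-SVP, a move by -2.7 kcal/mol. Over 285 steps of the class, computed alike, that change has a median of -2.2 kcal/mol; its middle eight tenths run from -3.2 kcal/mol to -1.2 kcal/mol: this step lies inside that span. Add the class's median to a barrier at B3LYP/def2-SVP: in eight of ten or more of these steps the sum lay within 1.0 kcal/mol of the barrier at B3LYP-D3(BJ)/def2-SVP; on a next step of the class allow for as much. This step's own sum, 11.0 kcal/mol, misses its barrier at B3LYP-D3(BJ)/def2-SVP by 0.5 kcal/mol: within the allowance; with nothing added the two barriers lie 2.7 kcal/mol apart; this step is itself among the 285 steps counted.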